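In `CC(C)/[N:4]=[C:1](\C)[N-:8][N+:3]#[C:2]c1ccccc1Cl>>CC(C)[n:4]1[c:1](C)[n:8][n:3][c:2]1-c1ccccc1Cl`, an isopropyl group sits on N4, a methyl group on C1, and a phenyl ring with a chlorine next to its point of attachment on C2. N8 carries the formal negative charge and N3 the formal positive charge, and N3 is joined to C2 by a triple bond. As drawn, from left to right, this step is a ring closure of an N-imidoyl nitrile imine to a 4H-1,2,4-triazole. Throughout, by bond order is meant the Wiberg bond order in the IAO basis, by charge the IAO charge, at B3LYP-D3(BJ)/def2-SVP.

The product holds a five-membered ring. C2-N4 is the new bond that closes it. In the drawn structures, C1-N4 drops to a single bond, N8-C1 gains double-bond character, and C2-N3 passes from a triple bond to a double bond. How close have C2 and N4 come at the saddle point, how much of this reorganisation has taken place there, and where does that point lie between reactant and product?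

The optimised saddle point has C2-N4 measuring 2.45 Å at the transition state, and the finished ring shows C2-N4 measuring 1.38 Å at the product end of the path. The new bond stands at a bond order of 0.19 for C2-N4 at the transition state. C2-N4 has covered 13% of the way to its product bond order. The other bonds of the chain stand at a bond order of 2.18 for C2-N3, a bond order of 1.71 for C1-N4 and a bond order of 1.15 for N8-C1. The transition state is early.

Do the two atoms of the new bond change in charge on the way to that point? The calculation places 0.08 e on C2 at the reactant end of the path and 0.14 e on C2 at the transition state. At the other end of the new bond it has -0.38 e on N4 at the reactant end of the path and -0.35 e on N4 at the transition state. The saddle point has a single imaginary frequency of 164i cm-1, and the path runs in one stage.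

How high is the climb, and where does the step end? The setting, unless another is named: electronic energy, ωB97M-V/def2-TZVP//B3LYP-D3(BJ)/def2-SVP, the gas phase, with a barrier measured from the reactant at its lowest located minimum. The climb comes out as a 4.1 kcal/mol barrier above the reactant at its lowest located minimum, in electronic energy at ωB97M-V/def2-TZVP//B3LYP-D3(BJ)/def2-SVP in the gas phase. Going from the gas phase to the SMD (solvation model based on density) continuum model of acetonitrile at B3LYP-D3(BJ)/def2-SVP, in electronic energy, moves the barrier, counted from the reactant at its lowest located minimum, by 0.1 kcal/mol: the two values count as about the same. The step ends with a -62.5 kcal/mol reaction energy between the reactant and the product, each at its lowest located minimum, in electronic energy at ωB97M-V/def2-TZVP//B3LYP-D3(BJ)/def2-SVP in the gas phase.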